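`CO[C:3]1=[N:1][C@H:7](C2OCCO2)[CH2:8]1>>CO[C:3](/[N:1]=[CH:7]/C1OCCO1)=[CH2:8]`

`COC(OC)[C@@H:7]1[N:1]=[C:3](OC)[CH2:8]1>>COC(OC)/[CH:7]=[N:1]/[C:3](OC)=[CH2:8]`

One class holds both reactions shown: taken from left to right as drawn, either one is a four-electron ring opening of a 1-azetine.

Reading these two as a synthetic chemist, I start with the common part. The 1,3-dioxolan-2-yl member and the dimethoxymethyl member have the same four-membered ring on the left-hand side: N1, C3, C8 and C7 in that order around the ring, with N1 double-bonded to C3, a methoxy group on C3 and a methylene at C8. On the right-hand side of each reaction the ring is gone, and an open chain runs C8, C3, N1, C7. The bond changes are the same in both members. C8-C7 breaks, leaving C8 and C7 as the two ends of the chain. C8-C3 rises to a double bond, which makes C8 a methylene end. N1-C7 rises to a double bond. C3-N1 drops to a single bond.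

The one group that differs stands on C7. In the 1,3-dioxolan-2-yl member it is a five-membered ring with two oxygens, joined to C7 through the carbon between those oxygens. In the dimethoxymethyl member it is an open-chain carbon bearing two methoxy groups, joined directly to C7. Either group sits on an atom whose bonds change: on a ring carbon on the left-hand side, and on the end of the chain, at the N1-C7 double bond, on the right-hand side.

In the solvent model no structure is relaxed again: reactants and products stand as optimised in the gas phase; what is compared throughout is the electronic reaction energy at B3LYP-D3(BJ)/def2-SVP; a reaction energy is, for both members, the difference between the reactant and the product, each at its lowest located minimum, left-hand side subtracted from right-hand side; lower means further towards the negative; at 1.0 kcal/mol or less apart, two reaction energies are too close to call.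

In the gas phase the 1,3-dioxolan-2-yl member shows a reaction energy of 4.5 kcal/mol, the dimethoxymethyl member one of 2.9 kcal/mol; the difference comes to 1.6 kcal/mol, and the lower value belongs to the dimethoxymethyl member.

Taken in a conductor-like polarizable continuum model of toluene, the reaction energy is 4.5 kcal/mol in the 1,3-dioxolan-2-yl member's case and 3.1 kcal/mol in the dimethoxymethyl member's: a difference of 1.4 kcal/mol, and the dimethoxymethyl member lies lower.

The dimethoxymethyl member's reaction energy less the 1,3-dioxolan-2-yl member's equals the energy of an exchange on paper, in which the dimethoxymethyl member's reaction runs forwards and the 1,3-dioxolan-2-yl member's backwards.

Between the gas phase and the conductor-like model of toluene the shifts in reaction energy are 0.0 kcal/mol for the 1,3-dioxolan-2-yl member, +0.2 kcal/mol for the dimethoxymethyl member; with its sign, the difference is -1.6 kcal/mol before and -1.4 kcal/mol after the change, 0.2 kcal/mol apart.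

For this class the count runs over 313 pairs, which draw on 264 reactions: signs aside, the median is 0.5 kcal/mol for a reaction energy's shift and 0.2 kcal/mol for a difference's change, and 0.5 kcal/mol bounds the change in eight pairs out of ten; 232 pairs can be ranked in the gas phase, and in the conductor-like model of toluene the ranking is unchanged in 225, reversed in none and lost, as too close, in 7; this pair was itself counted.

For one more pair from the class, no correction is applied: the difference in the gas phase is taken over in the conductor-like model of toluene, and eight times out of ten that misses by 0.5 kcal/mol or less; in 225 of the 232 ranked pairs the lower member stays the same; single reaction energies are shifted at least twice as much, 0.5 kcal/mol against 0.2 kcal/mol in the median; what is measured is the change of medium, not the error of the continuum model.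

Carried over unchanged, this pair's difference would be off by 0.2 kcal/mol, within the 0.5 kcal/mol allowed; the dimethoxymethyl member stays the lower member, in the gas phase and in the conductor-like model of toluene.

How often such an estimate holds was counted on some computed cases of the class; for further cases it may hold less often.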